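Two groups sit on the ring of the reactant in `CC(=O)N(C)c1ccc(-[c:2]2[n:8][n:7][n:4](C)[n:6]2)cc1>>CC(=O)N(C)c1ccc([C:2]#[N+:6][N-:4]C)cc1.[N:8]#[N:7]`: a benzene ring on C2 and a methyl group on N4. As drawn, from left to right, this step is a loss of dinitrogen from a 2,5-disubstituted tetrazole to a nitrile imine.

The ring of `CC(=O)N(C)c1ccc(-[c:2]2[n:8][n:7][n:4](C)[n:6]2)cc1` has five atoms, in the sequence C2, N8, N7, N4, N6, and it closes through the bond from N6 back to C2. C2 is its one carbon atom. The benzene ring on C2 carries, at the position opposite C2, an amide nitrogen that bears a methyl group and an acetyl group. That amide nitrogen and its two groups stand outside the bonds that change. N4 lies between N6 and N7 in the ring, and N6 and N8 flank C2. N6, N7 and N8 bear no substituent. N7 and N8 are bonded to each other, and each has one further ring neighbour: N7 is joined to N4, and N8 is joined to C2.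

Two bonds break, C2-N8 and N4-N7, and these are the two ring bonds that join the N7-N8 unit to the remaining ring atoms. N7-N8 rises to a triple bond, and this unit is the dinitrogen `N#N`. C2-N6 rises to a triple bond in `C[N-:4][N+:6]#[C:2]c1ccc(N(C)C(C)=O)cc1`, an open chain of C2, N6 and N4. In this chain C2 bears the benzene ring, N6 carries a formal positive charge, and N4 carries a formal negative charge beside its methyl group.

Electronic energies in the gas phase, barriers from the minimum at the reactant end of the path; both levels on geometries from B3LYP-D3(BJ)/def2-SVP. 51.2 kcal/mol at M06-2X/def2-TZVP, 52.4 kcal/mol at ωB97M-V/def2-TZVP: this step's barrier moves by +1.2 kcal/mol between the two. Eight of ten of the 55 steps of its class computed alike show a move between +1.0 kcal/mol and +1.5 kcal/mol, with a median of +1.3 kcal/mol: this step lies inside that span. What to allow for on a next step of this class computed alike: 0.3 kcal/mol around the barrier at M06-2X/def2-TZVP with the class's median added, as in eight of ten or more of these steps. For this step the sum is 52.5 kcal/mol and the barrier at ωB97M-V/def2-TZVP 52.4 kcal/mol: 0.1 kcal/mol apart, within the allowance; taken as it is, the barrier at M06-2X/def2-TZVP misses that at ωB97M-V/def2-TZVP by 1.2 kcal/mol; this step is itself among the 55 steps counted.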